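Which bonds does the step `O=[S:6]1(=O)[CH2:4][CH:2]=[CH:8][C:3](C2CC2)=[CH:10][CH2:1]1>>O=[S:6]=O.C1CC1/[C:3](=[CH:8]/[CH:2]=[CH2:4])[CH:10]=[CH2:1]` make and break, and where does this step stand in its class? The step joins no atoms that are apart on the reactant side: C4-S6 breaks and C1-S6 breaks. Within the carbon framework, C4-C2 rises to a double bond, C8-C3 rises to a double bond and C10-C1 rises to a double bond, while C2-C8 drops to a single bond and C3-C10 drops to a single bond. The step drawn here, read from left to right, is a cheletropic loss of sulfur dioxide from a 2,7-dihydrothiepine 1,1-dioxide to a hexa-1,3,5-triene whose middle double bond is cis along the chain. The reactant is a seven-membered ring of one sulfur atom and six carbon atoms. S6 carries two oxygen atoms, each drawn with a double bond, and its ring neighbours are C4 and C1. C4 and C1 are methylene groups, each with two hydrogens. C2, C8 and C10 each carry one hydrogen. C3 carries the cyclopropyl group and bears no hydrogen. The product side holds two separate molecules. One is sulfur dioxide, in which S6 is bonded to its two oxygen atoms alone. The other is an open chain of six carbon atoms, running C4, C2, C8, C3, C10, C1, with methylene groups at its ends, C4 and C1, and the cyclopropyl group on C3. Both levels are run on one set of geometries, from B3LYP-D3(BJ)/def2-SVP; reaction energies are differences between the separate, relaxed molecules of the two sides; electronic energies in the gas phase are used throughout. This step's reaction energy reads 12.5 kcal/mol at B3LYP-D3(BJ)/def2-SVP and 16.2 kcal/mol at B3LYP-D3(BJ)/def2-TZVP: the reaction energy shifts by +3.7 kcal/mol. For this class (137 counted steps), the median shift is +3.2 kcal/mol and eight of ten fall between +1.7 kcal/mol and +3.9 kcal/mol; this step, one of those counted, lies inside that span. For a further step of this class, the reaction energy at B3LYP-D3(BJ)/def2-TZVP is estimated as the one at B3LYP-D3(BJ)/def2-SVP plus 3.2 kcal/mol, with a margin of 1.5 kcal/mol, as far as that span reaches from the median; such a margin covers the move from one level to the other and says nothing of the error left at the second. On this step: 12.5 kcal/mol plus 3.2 kcal/mol gives 15.7 kcal/mol, where B3LYP-D3(BJ)/def2-TZVP gives 16.2 kcal/mol; 0.5 kcal/mol apart, inside the margin.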